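`Br[c:6]1nc[cH:5][n:2][n:1]1.Clc1ccccc1C[C:9]#[CH:4]`

Begin with what the drawing gives you at the reacting atoms: a bromine on the ring carbon C6, a hydrogen on the ring carbon C5, a methylene group on the alkyne carbon C9, and a hydrogen on the alkyne's end carbon C4. The whole step, as drawn, is `Br[c:6]1nc[cH:5][n:2][n:1]1.Clc1ccccc1C[C:9]#[CH:4]>>Clc1ccccc1C[c:9]1[c:6](Br)nc[cH:5][cH:4]1.[N:2]#[N:1]`.

As drawn, from left to right, this step is a Diels-Alder reaction of a triazine or pyridazine with an alkyne in which dinitrogen leaves in the same kinetic step.

From the saddle point the path followed at this level leads down to the aromatic ring and dinitrogen and passes the bicyclic adduct's geometry without stopping at a minimum.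

What is each molecule? On the left, `Br[c:6]1nc[cH:5][n:2][n:1]1` is a six-membered ring of three nitrogens and three carbons. N1 and N2 are neighbours, with N1 bonded to C6 and N2 bonded to C5. Its partner, `C#CCc1ccccc1Cl`, is a terminal alkyne, and you follow its methylene group to a benzene ring with a chlorine on the carbon next to the point of attachment. On the right, `Clc1ccccc1C[c:9]1[cH:4][cH:5]cn[c:6]1Br` is a pyridine whose ring nitrogen is bonded to C6, and `[N:2]#[N:1]` is dinitrogen, made of N1 and N2.

Which bonds are new? Two bonds form, both between carbons: C6-C9 and C5-C4. They join the two ends of the alkyne to the two carbons C6 and C5. Which bonds are gone? Two bonds break: C6-N1 and N2-C5. What becomes of the bond between the two nitrogens? N1-N2 is a ring bond on the left and the triple bond of dinitrogen on the right. And the alkyne's own bond? C9-C4 is a triple bond on the left and a bond of the pyridine ring on the right.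

Each reaction energy is taken between the separate, relaxed molecules of the two sides; electronic energies in the gas phase are used throughout; the geometries come from B3LYP-D3(BJ)/def2-SVP and stay the same at both levels.

This step's reaction energy is -101.8 kcal/mol at M06-2X/def2-TZVP and -103.5 kcal/mol at ωB97M-V/def2-TZVP; the shift is -1.7 kcal/mol.

In this class, with 296 steps counted, the shift has a median of -1.4 kcal/mol, eight of ten from -1.8 kcal/mol to -0.9 kcal/mol; this step is among those counted and lies inside that span.

With a further step of this class in hand, the estimate of the reaction energy at ωB97M-V/def2-TZVP is the value at M06-2X/def2-TZVP less 1.4 kcal/mol; 0.5 kcal/mol is the margin, that span's farthest reach from its median; what the margin covers is the shift's spread among the counted steps, not the error of either level.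

Worked on this step, -101.8 kcal/mol less 1.4 kcal/mol makes -103.2 kcal/mol, against -103.5 kcal/mol at ωB97M-V/def2-TZVP, 0.3 kcal/mol away, inside the margin; taken over unchanged, the value at M06-2X/def2-TZVP would lie 1.7 kcal/mol from the one at ωB97M-V/def2-TZVP.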